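Notes to self on `c1ccc([C:3]2=[CH:1][CH:6]=[CH:9]C2)cc1.FC(F)[CH:7]=[O:8]>>FC(F)[C@H:7]1[C@@H:9]2C[C@@:3](c3ccccc3)([CH:1]=[CH:6]2)[O:8]1`: C9-C7 and C3-O8 are the two bonds to make. Nothing breaks outright, though the drawn bonds shift. C7-O8 drops to a single bond. C9-C6 and C1-C3 each drop to a single bond, and C6-C1 rises to a double bond.

Reading the left side: a five-membered carbon ring holds the double bonds C1-C3 and C9-C6, with a phenyl group on C3 and one methylene carbon closing the ring. The other molecule is small: C7 carries the difluoromethyl group and is double-bonded to O8. On the right, C3 and C9 are the bridgeheads of a bicyclic skeleton. One bridge is the methylene carbon, one is C1 and C6, and one is O8 and C7. C3 holds the phenyl group and O8.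

The step drawn here, read from left to right, is a hetero-Diels-Alder reaction of a diene with a heterodienophile.

The saddle point and the minima on both sides were optimised at B3LYP-D3(BJ)/def2-SVP, and every other level here is a single point on those geometries. At that saddle point the reacting atoms form a ring of six atoms, and the transition state is endo. Open questions for this one saddle point: what does each other level do to the barrier, how high is the barrier at each, and what reaction energy goes with each?

One convention for the energies: what follows is electronic energy at B3LYP-D3(BJ)/def2-SVP in the gas phase, with each barrier counted from the separated molecules, wherever nothing else is named.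

Shifts come ahead of barriers in these notes, with the three single-point levels taken in turn. With B3LYP-D3(BJ)/def2-SVP as the reference, B3LYP/6-31G(d)//B3LYP-D3(BJ)/def2-SVP gives a barrier, counted from the separated molecules, that is 6.5 kcal/mol higher, in electronic energy in the gas phase. Next in the row, with B3LYP-D3(BJ)/def2-SVP as the reference, B3LYP-D3(BJ)/6-31G(d)//B3LYP-D3(BJ)/def2-SVP gives a barrier, counted from the separated molecules, that is 1.1 kcal/mol lower, in electronic energy in the gas phase. To close the row, with B3LYP-D3(BJ)/def2-SVP as the reference, M06-2X/6-31G(d)//B3LYP-D3(BJ)/def2-SVP gives a barrier, counted from the separated molecules, that is 1.3 kcal/mol higher, in electronic energy in the gas phase.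

So how high is the barrier at each level? Written out in the same order, with the geometry's own level at the head, on the geometries optimised at B3LYP-D3(BJ)/def2-SVP, the saddle point's and those of the minima on both sides, the barrier in electronic energy above the separated molecules in the gas phase comes to 7.5 kcal/mol at B3LYP-D3(BJ)/def2-SVP, 14.0 kcal/mol at B3LYP/6-31G(d), 6.4 kcal/mol at B3LYP-D3(BJ)/6-31G(d) and 8.8 kcal/mol at M06-2X/6-31G(d).

Now the reaction energies, same order again. The step carries a -14.6 kcal/mol reaction energy at B3LYP-D3(BJ)/def2-SVP in the gas phase, in electronic energy, between the separate, relaxed molecules of the two sides. Next in line stands a -7.6 kcal/mol reaction energy at B3LYP/6-31G(d)//B3LYP-D3(BJ)/def2-SVP in the gas phase, in electronic energy, between the separate, relaxed molecules of the two sides. Then comes a -15.0 kcal/mol reaction energy at B3LYP-D3(BJ)/6-31G(d)//B3LYP-D3(BJ)/def2-SVP in the gas phase, in electronic energy, between the separate, relaxed molecules of the two sides. The entry that closes these notes is a -22.5 kcal/mol reaction energy at M06-2X/6-31G(d)//B3LYP-D3(BJ)/def2-SVP in the gas phase, in electronic energy, between the separate, relaxed molecules of the two sides.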